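`FC(F)(F)[C:7]#[N+:5][O-:6].C1CC1[C:3]#[CH:8]>>FC(F)(F)[c:7]1[n:5][o:6][cH:8][c:3]1C1CC1`

`FC(F)(F)[C:7]#[N+:5][O-:6].COB(OC)[C:3]#[CH:8]>>COB(OC)[c:3]1[c:7](C(F)(F)F)[n:5][o:6][cH:8]1`

Each of the two reactions drawn here, read from left to right, is a 1,3-dipolar cycloaddition of a nitrile oxide to an alkyne.

The single change between the two structures lies on C3 of the alkyne: the cyclopropyl member carries a cyclopropyl ring there, bonded through one ring carbon, and the dimethoxyboryl member a boron atom bearing two methoxy groups. The partner of each alkyne is the same nitrile oxide, a chain of C7, N5 and O6 in which C7 is triply bonded to N5 and carries a trifluoromethyl group, N5 bears a positive formal charge and O6 a negative one. In each alkyne, C3 is triply bonded to C8, and C8 is a terminal carbon with one hydrogen. Two bonds form in both reactions, C7-C3 and O6-C8, and the drawing marks none as breaking; C7-N5 and C3-C8, triple in the reactants, become bonds of the new ring. The changed group stands on a reacting atom, C3, which gains the bond to C7, and it lies next to C8. Each product is an isoxazole, a five-membered ring of C7, N5, O6, C8 and C3, with the trifluoromethyl group on C7, hydrogen on C8 and the cyclopropyl or dimethoxyboryl group on C3.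

The zero of both barriers is the separated molecules; no structure is optimised anew in the solvent model: the geometries are the gas-phase ones; at 1.0 kcal/mol or less a gap counts as too close to call; the barriers are given in electronic energy, all of them at B3LYP-D3(BJ)/def2-SVP.

The barriers in the gas phase are 9.0 kcal/mol for the cyclopropyl member and 5.3 kcal/mol for the dimethoxyboryl member; between the two lies a gap of 3.7 kcal/mol, the dimethoxyboryl member being the lower.

The cyclopropyl member's barrier stands at 10.2 kcal/mol and the dimethoxyboryl member's at 6.5 kcal/mol in a conductor-like polarizable continuum model of toluene: the dimethoxyboryl member has the lower barrier, by 3.7 kcal/mol.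

The change from the gas phase to the conductor-like model of toluene moves the cyclopropyl member's barrier by +1.2 kcal/mol and the dimethoxyboryl member's by +1.2 kcal/mol; the gap, the dimethoxyboryl member's barrier less the cyclopropyl member's, stays at -3.7 kcal/mol: unchanged to the tenth.

Across 342 counted pairs of 234 reactions in this class, a gap moves by 0.2 kcal/mol in the median where a barrier moves by 1.1 kcal/mol (sizes alone), and by 0.5 kcal/mol or less in eight pairs of ten; taken over the 180 pairs whose gap is called in the gas phase: the same order in the conductor-like model of toluene in 162, the other order in none, too close to call in 18; this pair is among those counted.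

Turning to a further pair of the class, take the gap in the gas phase as the estimate of the gap in the conductor-like model of toluene, usually to within 0.5 kcal/mol; a barrier by itself moves by 1.1 kcal/mol in the median, at least twice as far as a gap (0.2 kcal/mol); these numbers leave aside how near the continuum model comes to the truth.

For this pair the gap's move is 0.0 kcal/mol: within the 0.5 kcal/mol that covers eight cases of ten; the pair's order holds: the dimethoxyboryl member has the lower barrier in the gas phase and in the conductor-like model of toluene.

How often such an estimate holds was counted on some computed cases of the class; for further cases it may hold less often.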